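Where does the silicon stand at the saddle point of this step? I start from the drawing: `CO/[CH:1]=[CH:3]/[CH2:4][SiH:6](C)C>>CO[C@@H:1]([CH:3]=[CH2:4])[SiH:6](C)C`. The step drawn here, read from left to right, is a 1,3-silyl shift of an allylsilane.

I read the left side first. Si6 sits on C4, a methylene carbon, and carries two methyl groups and one hydrogen. C4 is joined to C3, and C3 is double-bonded to C1, which bears the methoxy group. On the right, Si6 sits on C1, the methoxy group stays on C1, and the double bond lies between C3 and C4. So Si6-C1 forms and Si6-C4 breaks. C3-C1 drops to a single bond, and C4-C3 rises to a double bond.

I fix my terms now. By bond order is meant the Wiberg bond order in the IAO basis, by charge the IAO charge, at B3LYP-D3(BJ)/def2-SVP. How long is each silicon bond at the saddle point? Which one has come further? How high is the climb, and where does it end?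

Lengths come first. The saddle point shows lengths of 2.32 Å for Si6-C1 and 2.40 Å for Si6-C4 at the transition state. The breaking bond starts with Si6-C4 at 1.90 Å at the reactant end of the path, and the forming bond ends with Si6-C1 at 1.94 Å at the product end of the path.

Now progress. Si6-C1 has covered 30% of the way to its product bond order at the transition state, and Si6-C4 has covered 79% of the way to its product bond order. Si6-C4 is further along than Si6-C1 at the transition state. On average the two forming and breaking bonds stand at 55% of their change in bond order at the transition state, and the saddle point is central. The three-carbon chain carries a C4-C3 bond order of 1.25 at the transition state and a C3-C1 bond order of 1.27.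

Is charge moving at silicon? I set Si6 with a charge of 0.96 e at the reactant end of the path beside Si6 with a charge of 1.04 e at the transition state. One more check on the path: the path has a single stage.

Now the height. Unless something else is named, an energy here is an electronic energy at ωB97M-V/def2-TZVP on geometries from B3LYP-D3(BJ)/def2-SVP in the gas phase, and a barrier is counted from the reactant at its lowest located minimum. The calculation gives a barrier of 55.5 kcal/mol in electronic energy above the reactant at its lowest located minimum at ωB97M-V/def2-TZVP//B3LYP-D3(BJ)/def2-SVP in the gas phase. Where does the step end? The calculation closes it with a reaction energy in electronic energy between the separate, relaxed molecules of the two sides at ωB97M-V/def2-TZVP//B3LYP-D3(BJ)/def2-SVP in the gas phase that comes to 7.4 kcal/mol.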